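`N#Cc1ccc([C@@H:1]([C:3]#[CH:2])[O:5][CH:8]=[CH2:6])cc1`

A: Start with the bonds. C6-C2 forms and O5-C1 breaks. Here is the reactant, `N#Cc1ccc([C@@H:1]([C:3]#[CH:2])[O:5][CH:8]=[CH2:6])cc1`.
B: Where do these atoms sit?
A: C1 is the carbon that bears the cyanophenyl ring, the alkyne and the vinyl ether oxygen O5. C2 is the terminal alkyne carbon, C6 the terminal methylene of the vinyl group.
B: And the bonds between them?
A: C8-O5 rises to a double bond, and so does C1-C3. C6-C8 drops to a single bond, C3-C2 drops to a double bond.
B: That leaves an allene on C1, C3 and C2, with an aldehyde at C8.
A: Yes, the product is `N#Cc1ccc([CH:1]=[C:3]=[CH:2][CH2:6][CH:8]=[O:5])cc1`. At the saddle point the reacting atoms C1, C3, C2, C6, C8 and O5 form a ring of six atoms.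
B: How high is the barrier, and how does the number depend on the level named beside it?
A: The convention comes before any number: what follows is electronic energy at B3LYP-D3(BJ)/def2-SVP in the gas phase wherever nothing else is named, with each barrier counted from the reactant at its lowest located minimum.
B: Then the geometry's own level.
A: For this step the calculation finds a 23.7 kcal/mol barrier in electronic energy above the reactant at its lowest located minimum at B3LYP-D3(BJ)/def2-SVP in the gas phase.
B: And the energy of the product side?
A: The allenyl aldehyde comes out with a -31.1 kcal/mol reaction energy in electronic energy between the separate, relaxed molecules of the two sides at B3LYP-D3(BJ)/def2-SVP in the gas phase.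
B: Now keep the basis set and change the functional. What does the single point give?
A: It yields a 26.7 kcal/mol barrier in electronic energy above the reactant at its lowest located minimum at PBE0-D3(BJ)/def2-SVP//B3LYP-D3(BJ)/def2-SVP in the gas phase.
B: As a shift?
A: In electronic energy in the gas phase, the change from B3LYP-D3(BJ)/def2-SVP to PBE0-D3(BJ)/def2-SVP//B3LYP-D3(BJ)/def2-SVP raises the barrier, counted from the reactant at its lowest located minimum, by 3.0 kcal/mol.
B: The reaction energy there?
A: The same single points return a -32.4 kcal/mol reaction energy in electronic energy between the separate, relaxed molecules of the two sides at PBE0-D3(BJ)/def2-SVP//B3LYP-D3(BJ)/def2-SVP in the gas phase.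
B: The remaining level differs in both functional and basis set. What is the barrier?
A: Here the step has a 29.8 kcal/mol barrier in electronic energy above the reactant at its lowest located minimum at ωB97X-D/def2-TZVP//B3LYP-D3(BJ)/def2-SVP in the gas phase.
B: And its reaction energy?
A: This time it is a -29.1 kcal/mol reaction energy in electronic energy between the separate, relaxed molecules of the two sides at ωB97X-D/def2-TZVP//B3LYP-D3(BJ)/def2-SVP in the gas phase.
B: The shift in the barrier against the geometry's own level?
A: In electronic energy in the gas phase, the change from B3LYP-D3(BJ)/def2-SVP to ωB97X-D/def2-TZVP//B3LYP-D3(BJ)/def2-SVP raises the barrier, counted from the reactant at its lowest located minimum, by 6.1 kcal/mol.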